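Two bonds have to break in `N#Cc1cccc(-[c:4]2[n:1][n:7](C3CC3)[c:3](=O)[o:9]2)c1>>N#Cc1cccc([C:4]#[N+:1][N-:7]C2CC2)c1.O=[C:3]=[O:9]`: C4-O9 and N7-C3. No new bond joins atoms that were apart. The step drawn here, read from left to right, is a loss of carbon dioxide from a 1,3,4-oxadiazol-2(3H)-one to a nitrile imine. The reactant holds a five-membered ring of C4, N1, N7, C3 and O9. C4 carries the benzene ring with its cyano group, N7 carries the cyclopropyl group, and C3 carries an oxygen outside the ring. With both ring bonds cut, C3 leaves with O9 and that outer oxygen as a separate linear molecule, in which C3-O9 rises to a double bond. C4, N1 and N7 stay joined as an open chain. In that chain C4-N1 is drawn as a triple bond, N1 bears a positive formal charge and N7 a negative one.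

The saddle point and the minima on both sides were optimised at B3LYP-D3(BJ)/def2-SVP, and each further level is a single point on these structures. Two questions are open. How high is the barrier for this one saddle point at each level? And how far do the numbers differ from one level to the next?

For the energies, here the level is B3LYP-D3(BJ)/def2-SVP in the gas phase, energies are told in electronic energy and a barrier is measured from the reactant at its lowest located minimum, save where something else is named. On that footing the calculation gives a 56.2 kcal/mol barrier above the reactant at its lowest located minimum, in electronic energy at B3LYP-D3(BJ)/def2-SVP in the gas phase. The first single point delivers a 53.4 kcal/mol barrier above the reactant at its lowest located minimum, in electronic energy at B3LYP-D3(BJ)/def2-TZVP//B3LYP-D3(BJ)/def2-SVP in the gas phase. The second single point delivers a 65.1 kcal/mol barrier above the reactant at its lowest located minimum, in electronic energy at M06-2X/6-31G(d)//B3LYP-D3(BJ)/def2-SVP in the gas phase. The third delivers a 61.1 kcal/mol barrier above the reactant at its lowest located minimum, in electronic energy at M06-2X/6-311+G(d,p)//B3LYP-D3(BJ)/def2-SVP in the gas phase.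

The two sides of the equation also differ from each other, with the ring on the left and two separate molecules on the right. The level of the optimisation assigns the step a reaction energy that comes to 47.9 kcal/mol between the separate, relaxed molecules of the two sides, in electronic energy at B3LYP-D3(BJ)/def2-SVP in the gas phase. The first single point assigns a reaction energy that comes to 40.1 kcal/mol between the separate, relaxed molecules of the two sides, in electronic energy at B3LYP-D3(BJ)/def2-TZVP//B3LYP-D3(BJ)/def2-SVP in the gas phase. The second assigns a reaction energy that comes to 56.6 kcal/mol between the separate, relaxed molecules of the two sides, in electronic energy at M06-2X/6-31G(d)//B3LYP-D3(BJ)/def2-SVP in the gas phase. The third assigns a reaction energy that comes to 50.1 kcal/mol between the separate, relaxed molecules of the two sides, in electronic energy at M06-2X/6-311+G(d,p)//B3LYP-D3(BJ)/def2-SVP in the gas phase.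

That leaves the barrier shifts, each counted against the level of the optimisation and taken in the same sequence of single points. For the first single point, set against B3LYP-D3(BJ)/def2-SVP, B3LYP-D3(BJ)/def2-TZVP//B3LYP-D3(BJ)/def2-SVP lowers the barrier, counted from the reactant at its lowest located minimum, by 2.8 kcal/mol; both barriers are in electronic energy in the gas phase. For the second, set against B3LYP-D3(BJ)/def2-SVP, M06-2X/6-31G(d)//B3LYP-D3(BJ)/def2-SVP raises the barrier, counted from the reactant at its lowest located minimum, by 8.9 kcal/mol; both barriers are in electronic energy in the gas phase. For the third, set against B3LYP-D3(BJ)/def2-SVP, M06-2X/6-311+G(d,p)//B3LYP-D3(BJ)/def2-SVP raises the barrier, counted from the reactant at its lowest located minimum, by 4.9 kcal/mol; both barriers are in electronic energy in the gas phase.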